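In `CCC(=O)[C:9]1=[CH:7][C@H:5](c2ccccc2)[N:3]=[N:2][CH2:4]1>>CCC(=O)[C:9](/[CH:7]=[CH:5]\c1ccccc1)=[CH2:4].[N:3]#[N:2]` the reactant carries a phenyl group and one hydrogen on C5, the carbon bonded to N3, and a propanoyl group on C9, the carbon bonded to C4 and C7. C4, the carbon bonded to N2, is a methylene group with no substituent, and C7 bears one hydrogen. The molecule is a ketone whose ring has six atoms, two of them nitrogen. Within that ring N2 and N3 are joined by a double bond, C7 and C9 by another double bond, and C5 is a stereocentre. C5-N3 breaks and C4-N2 breaks, which opens the ring at both carbons flanking the nitrogen pair. The two nitrogen atoms leave as dinitrogen, and N2-N3 becomes a triple bond. In the carbon chain that stays, C5-C7 rises to a double bond, C9-C4 rises to a double bond, and C7-C9 drops to a single bond. The product is an open-chain diene with a terminal methylene at C4, and its new C5-C7 double bond is drawn in the (Z) form. For this reaction's class there is a card (a summary in numbers, counted over reactions of one class), made from 48 reactions that we computed ourselves; as drawn, each is a retro-Diels-Alder loss of dinitrogen from a 3,6-dihydropyridazine to a diene; all of them start from a 3,6-dihydropyridazine with groups beside nitrogen and on the double bond; of each the card counts the path that forms the new stereogenic double bond in the (Z) form. Measured from the minimum at the reactant end of the path, every barrier here is an electronic energy at ωB97M-V/def2-TZVP//B3LYP-D3(BJ)/def2-SVP in the gas phase. The card's barriers: median 14.0 kcal/mol; eight in ten from 11.0 kcal/mol to 16.7 kcal/mol. On its own members, one left out at a time, the card's estimate errs by 2.1 kcal/mol on the mean and stays within two kcal/mol for 40% of them. The card's estimate for this reaction, made without it, comes to 14.0 kcal/mol. This reaction's barrier from the calculation itself is 12.2 kcal/mol. Of the card's barriers eight in ten fill a range, and this one lies inside it. The estimate stands 1.8 kcal/mol too high, which is about as large as the 2.1 kcal/mol that the card errs by on the mean. For the two breaking bonds the card keeps two counts: one of the shorter and one of the longer in each reaction; at the saddle point, for the shorter breaking bond (C4-N2 here) the card's middle eight tenths run from 1.71 Å to 1.84 Å, the card's estimate is 1.80 Å, the calculated length 1.67 Å; for the longer breaking bond (C5-N3 here) the card's middle eight tenths run from 1.85 Å to 1.97 Å, the card's estimate is 1.88 Å, the calculated length 1.99 Å.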